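Start with what you can read off the drawing: `C[C:9]1=[C:5](C)[C@@H:8](C(F)(F)F)[C:2]1=O>>C[C:9](/[C:5](C)=[CH:8]/C(F)(F)F)=[C:2]=O`. On the left stands a four-membered ring of carbon atoms, a cyclobutenone. C2 is the carbonyl carbon, and its two ring neighbours are C9 and C8. C9 carries a methyl group and is joined by the ring double bond to C5, which carries a second methyl group. C8 is the saturated ring carbon: it carries one hydrogen and the trifluoromethyl group, and its bonds to C5 and C2 complete the ring. So the trifluoromethyl group stands on one end of C2-C8, and the carbonyl oxygen stands on the other end.

What do you find on the right? The ring is gone, and an open chain runs C2, C9, C5, C8, with the atoms in the same sequence as around the ring. C2 bears double bonds to oxygen and to C9, which makes the product a ketene, and the alkene unit C5 and C8 hangs on C9. Which link is missing? Go round the ring atom by atom and you find one: C2-C8 breaks. Does anything new join up? No, one bond breaks and none forms. The other changes are changes of bond order. C2-C9 rises to a double bond, C5-C8 rises to a double bond, and C9-C5 drops to a single bond. And C8? On the left it is a stereocentre, and on the right it is an alkene carbon with its hydrogen and its trifluoromethyl group still in place.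

How high is the barrier between these two structures?

No structure was relaxed in a solvent: each number there rests on single points at the gas-phase geometries and is set against the gas phase; energies are electronic, at B3LYP-D3(BJ)/def2-SVP, the barrier counted from the minimum at the reactant end of the path; 0.5 kcal/mol or less counts as about the same. For this ring opening the calculation gives a barrier of 26.3 kcal/mol in the gas phase. In the conductor-like model acetonitrile raises the barrier by 1.3 kcal/mol and toluene raises it by 0.7 kcal/mol. In SMD acetonitrile raises the barrier by 1.5 kcal/mol and toluene raises it by 1.1 kcal/mol. The conductor-like model and SMD lie within 0.5 kcal/mol of each other in the barrier, for each solvent. Charges are IAO charges. The labelled atoms are C2, the carbonyl carbon, C8, which carries the trifluoromethyl group, and C5 and C9, the two alkene carbons of the drawn reactant, each with its methyl group; at them C2-C8 breaks, C2-C9 and C5-C8 rise to double bonds, and C9-C5 drops to a single bond. Signs aside, the labelled atoms bear 0.25 e more charge at the transition state than at the reactant end of the path. In every 100 steps computed alike whose labelled atoms bear over 0.10 e more charge, signs aside, at the transition state, acetonitrile in the conductor-like model lowers the barrier in 64, raises it in 15 and leaves it about the same in 21: this step belongs to the 15 with the higher barrier; in SMD acetonitrile raises this step's barrier.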